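In `C/[C:1](=[CH:9]/[CH:5]=[N:3]/c1ccoc1)[O:6][SiH:8](C)C>>C[C:1](/[CH:9]=[CH:5]\[N:3](c1ccoc1)[SiH:8](C)C)=[O:6]`, the bond to be made is N3-Si8 and the bond to be broken is O6-Si8. As drawn, from left to right, this step is a 1,5-shift of a silyl group from oxygen to nitrogen. The reactant is a silyl enol ether of an open chain of five atoms, O6, C1, C9, C5 and N3. C1 carries a methyl group, is singly bonded to O6 and doubly bonded to C9. C9 and C5 each bear one hydrogen and are joined by a single bond. C5 is doubly bonded to N3, the far end of the chain, and N3 carries a furan ring through a ring carbon that is not bonded to the ring oxygen. Si8, on O6, bears one hydrogen and two methyl groups. In the product, C1-O6 rises to a double bond, which makes C1 a ketone carbon, and C5-C9 rises to a double bond. C9-C1 and N3-C5 each drop to a single bond, and N3 now bears C5, the furan ring and Si8. Both barriers are electronic energies in the gas phase, counted from the reactant at its lowest located minimum, on geometries from B3LYP-D3(BJ)/def2-SVP. This step's barrier is 6.8 kcal/mol at B3LYP/def2-SVP and 5.1 kcal/mol at B3LYP-D3(BJ)/def2-SVP: it moves by -1.7 kcal/mol. In its class 38 steps are computed alike, median move -1.7 kcal/mol; eight of ten moves range from -4.1 kcal/mol to -1.0 kcal/mol: this step lies inside that span. A median move of -1.7 kcal/mol is less than the scatter around it: the allowance counts for more than the median; what carries over to a next step computed alike is the barrier at B3LYP/def2-SVP plus the class's median, with an allowance of 2.4 kcal/mol, as an estimate of the barrier at B3LYP-D3(BJ)/def2-SVP: it held in eight of ten or more of these steps. Before anything is added, this step's two barriers stand 1.7 kcal/mol apart; the class's median added gives a sum of 5.1 kcal/mol, 0.0 kcal/mol away: within the allowance. None of the 38 steps counted is this step.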